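Two bonds have to form in `C[C:5]#[N+:9][CH2-:6].CS/[CH:7]=[CH:4]/C>>CS[C@H:7]1[C:5](C)=[N:9][CH2:6][C@@H:4]1C`: C5-C7 and C6-C4. No bond breaks in the drawing. On the left, C5 is bound to N9 and carries a methyl group, while C6 is the methylene end of the same molecule, with a formal negative charge beside the formal positive charge on N9. In the partner, C7 bears the sulfur with its methyl group, and C4 bears a methyl group of its own. Then C7-C4 drops to a single bond, and C5-N9 drops from a triple to a double bond. The product carries a five-membered ring that holds one nitrogen.

As drawn, from left to right, this step is a 1,3-dipolar cycloaddition of a nitrile ylide to an alkene.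

The saddle point of this step and the minima on both sides were optimised at B3LYP-D3(BJ)/def2-SVP in the gas phase, and every other level here is a single point on those geometries. How high is the barrier at each level? What reaction energy does each level give? And how far does each barrier lie from the one at the geometry's own level?

Unless something else is named, barriers are counted from the separated molecules and given in electronic energy, in the gas phase, at B3LYP-D3(BJ)/def2-SVP. On that footing, the step has a barrier that comes to 5.8 kcal/mol in electronic energy above the separated molecules at B3LYP-D3(BJ)/def2-SVP in the gas phase. Two levels in the set leave out the dispersion term. The first of this pair gives a barrier that comes to 13.8 kcal/mol in electronic energy above the separated molecules at B3LYP/6-31G(d)//B3LYP-D3(BJ)/def2-SVP in the gas phase. The second gives a barrier that comes to 14.8 kcal/mol in electronic energy above the separated molecules at B3LYP/def2-SVP//B3LYP-D3(BJ)/def2-SVP in the gas phase. Next the basis set changes while the functional and the dispersion term stay. With that basis set, the calculation arrives at a barrier that comes to 8.1 kcal/mol in electronic energy above the separated molecules at B3LYP-D3(BJ)/def2-TZVP//B3LYP-D3(BJ)/def2-SVP in the gas phase. A second functional on the same basis set yields a barrier that comes to 6.9 kcal/mol in electronic energy above the separated molecules at PBE0-D3(BJ)/def2-TZVP//B3LYP-D3(BJ)/def2-SVP in the gas phase. A third functional on that basis set brings a barrier that comes to 9.1 kcal/mol in electronic energy above the separated molecules at ωB97M-V/def2-TZVP//B3LYP-D3(BJ)/def2-SVP in the gas phase.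

Now the reaction energies. The geometry's own level gives a reaction energy that comes to -70.9 kcal/mol in electronic energy between the separate, relaxed molecules of the two sides at B3LYP-D3(BJ)/def2-SVP in the gas phase. The pair that leaves out the dispersion term gives a reaction energy that comes to -65.1 kcal/mol in electronic energy between the separate, relaxed molecules of the two sides at B3LYP/6-31G(d)//B3LYP-D3(BJ)/def2-SVP in the gas phase and a reaction energy that comes to -61.6 kcal/mol in electronic energy between the separate, relaxed molecules of the two sides at B3LYP/def2-SVP//B3LYP-D3(BJ)/def2-SVP in the gas phase. The change of basis set brings a reaction energy that comes to -65.6 kcal/mol in electronic energy between the separate, relaxed molecules of the two sides at B3LYP-D3(BJ)/def2-TZVP//B3LYP-D3(BJ)/def2-SVP in the gas phase. The other two functionals on that basis set give a reaction energy that comes to -76.5 kcal/mol in electronic energy between the separate, relaxed molecules of the two sides at PBE0-D3(BJ)/def2-TZVP//B3LYP-D3(BJ)/def2-SVP in the gas phase and a reaction energy that comes to -77.3 kcal/mol in electronic energy between the separate, relaxed molecules of the two sides at ωB97M-V/def2-TZVP//B3LYP-D3(BJ)/def2-SVP in the gas phase.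

The shifts in the barrier come in the same order of levels. For the opening level of the pair, going from B3LYP-D3(BJ)/def2-SVP to B3LYP/6-31G(d)//B3LYP-D3(BJ)/def2-SVP, in electronic energy in the gas phase, raises the barrier, counted from the separated molecules, by 8.0 kcal/mol. The dispersion term has a shift of its own to state: at B3LYP-D3(BJ)/def2-SVP, in electronic energy, the D3(BJ) dispersion term lowers the barrier, counted from the separated molecules, by 9.0 kcal/mol. For the change of basis set, going from B3LYP-D3(BJ)/def2-SVP to B3LYP-D3(BJ)/def2-TZVP//B3LYP-D3(BJ)/def2-SVP, in electronic energy in the gas phase, raises the barrier, counted from the separated molecules, by 2.3 kcal/mol. The third functional closes the series: going from B3LYP-D3(BJ)/def2-SVP to ωB97M-V/def2-TZVP//B3LYP-D3(BJ)/def2-SVP, in electronic energy in the gas phase, raises the barrier, counted from the separated molecules, by 3.3 kcal/mol.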